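How does `C[C@H](CC#N)[N+](C)(C)[O-]` come apart into `C/C=C/C#N` and `CN(C)O`, and what does that cost?

Let us stay at the reactant end of the path for a moment and simply read the structure, with its reacting atoms labelled: `C[C@H:9]([CH2:6]C#N)[N+:7](C)(C)[O-:3]`. N7 carries a positive formal charge, and O3, bonded to it, carries a negative one. N7 has four bonds in all: to O3, to C9 and to two methyl groups. C9 is a stereocentre that bears a methyl group and a hydrogen, and it is bonded to C6. C6 is a methylene carbon that bears the cyano group, and one of its two hydrogens is named H6.

Now read the two products in the same way. In `C[N:7](C)[OH:3]` the nitrogen is neutral and has three bonds, and O3 holds the former H6. In `C/[CH:9]=[CH:6]/C#N`, C9 and C6 are joined by a double bond, with the methyl group on C9 and the cyano group on C6. Laying the two ends side by side gives the list of changes. H6-O3 forms. H6-C6 breaks. C9-N7 breaks. C6-C9 rises to a double bond. So one molecule becomes two, and a hydrogen passes from carbon to oxygen.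

The drawings leave some questions open. How high is the barrier on the way? Where along the path does the transition state lie? And do these bonds change together or one after the other?

For the energies we need a convention: barriers are counted from the minimum at the reactant end of the path; unless something else is named they are given in electronic energy, in the gas phase, at B3LYP-D3(BJ)/def2-SVP. We also need a measure for the bonds: by bond order is meant the Wiberg bond order in the IAO basis.

The saddle point of the calculation is the place to look at next. What do H6-O3, H6-C6 and C9-N7 look like there? 29% into the stretch of the path in which the bonds change, the electronic energy at B3LYP-D3(BJ)/def2-SVP in the gas phase stands at 11.7 kcal/mol above the minimum at the reactant end of the path; H6-O3 is 1.19 Å long (bond order 0.48), H6-C6 is 1.44 Å long (0.39), C9-N7 is 1.77 Å long (0.64).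

For the step as a whole, the calculation has a barrier in electronic energy above the minimum at the reactant end of the path at B3LYP-D3(BJ)/def2-SVP in the gas phase that comes to 11.7 kcal/mol. Right beside it stands a barrier in electronic energy above the minimum at the reactant end of the path at ωB97M-V/def2-TZVP//B3LYP-D3(BJ)/def2-SVP in the gas phase that comes to 16.8 kcal/mol.

Now for the place of the saddle point on the path: the transition state comes at 29% of the stretch of the path in which the bonds change. Put in terms of the bonds, judged by how far the bond changes have come, the transition state is central.

How does the path run between its two ends? The path runs in one stage.

Now take the bonds in turn. Along the path H6-C6 and H6-O3 change together. As for the carbon-nitrogen bond, along the path H6-C6 changes before C9-N7.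

Walk on towards the product end and look once more at the same three bonds. 96% into the stretch of the path in which the bonds change, the electronic energy at B3LYP-D3(BJ)/def2-SVP in the gas phase stands at 0.5 kcal/mol below the minimum at the reactant end of the path; H6-O3 is 0.98 Å long (bond order 0.82), H6-C6 is 2.09 Å long (0.04), C9-N7 is 2.44 Å long (0.12).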